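Question: for the step `C[C:8](C)(/[CH:9]=[CH:1]/c1cccc(C#N)c1)[S:7][C:5]#[N:6]>>C[C:8](C)=[CH:9][C@H:1](c1cccc(C#N)c1)[N:6]=[C:5]=[S:7]`, how high is the barrier, how long are the two changing bonds at the transition state, and where on the path does that transition state lie?

Seeing the structures, the forecaster reasoned that the bond from sulfur to the tertiary carbon would be the weak point of the molecule.

The step drawn here, read from left to right, is a [3,3]-sigmatropic rearrangement of an allylic cyanate or thiocyanate to an isocyanate or isothiocyanate.

As drawn, C8 bears two methyl groups and is bonded to S7 and to C9. C9 is double-bonded to C1, which carries the aryl ring with its cyano group at the meta position. The thiocyanate group runs from S7 through C5 to N6. N6-C1 forms and S7-C8 breaks in the same step, while C9-C1 drops to a single bond, C8-C9 rises to a double bond, N6-C5 drops from a triple to a double bond and C5-S7 rises to a double bond. The six atoms C1, C9, C8, S7, C5 and N6 make up the ring of the transition state.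

The forecaster reasoned that a carbon with two methyl groups should hold positive charge well. It reasoned that the bond to sulfur could therefore stretch a long way before the new bond had to form to any real extent. The forecaster judged that C1 should help as well, because the ring on that benzylic carbon would stabilize a developing positive charge by conjugation. It expected the meta cyano group to weaken that help somewhat. Both changing bonds should be long at the transition state, and the carbon-sulfur distance should be the greater of the two. The forecaster judged the position central. It reasoned that the heavy-atom framework should stand between the two allyl arrangements, and it pictured the double bond delocalized across C9. The forecaster reasoned that the tertiary and benzylic assistance should lower the cost of such an arrangement, and it guessed the enthalpy barrier on that reasoning.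

Now the optimised structures. The breaking bond starts from S7-C8 at 1.92 Å at the reactant end of the path and stands at S7-C8 at 2.98 Å at the transition state. The forecast of 2.65 Å for S7-C8 turned out 0.33 Å too short. On the forming side the calculation places N6-C1 at 2.17 Å, on the way to N6-C1 at 1.45 Å at the product end of the path. For this distance, the blind forecast of 2.25 Å for N6-C1 at the transition state turned out 0.08 Å too long, which counts as a hit.

How far have the bonds changed at that point? The charges are IAO charges and the bond orders are of Wiberg's kind, in the IAO basis, at B3LYP-D3(BJ)/def2-SVP. The transition state carries an N6-C1 bond order of 0.28 at the transition state and an S7-C8 bond order of 0.14. Within the allyl unit it has a C9-C1 bond order of 1.32 and a C8-C9 bond order of 1.56, and the three-atom group has a C5-S7 bond order of 1.56 and an N6-C5 bond order of 2.35. S7-C8 has covered 85% of the way to its product bond order, and N6-C1 has covered 29% of the way to its product bond order. On average the two forming and breaking bonds stand at 57% of their change in bond order.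

As to the position on the path, the blind forecast that the transition state would be central holds: this is a central transition state. S7-C8 is further along than N6-C1 at the transition state, and along the path S7-C8 changes before N6-C1. The path runs in two stages through a single transition state, with no minimum between them.

What remains is the energy of the step. For the energies, unless something else is named, barriers are counted from the minimum at the reactant end of the path and given in enthalpy, in the gas phase, at ωB97M-V/def2-TZVP//B3LYP-D3(BJ)/def2-SVP. The overall balance is a reaction energy that comes to -1.0 kcal/mol in enthalpy between the minima at the two ends of the path at ωB97M-V/def2-TZVP//B3LYP-D3(BJ)/def2-SVP in the gas phase. Over the step the calculation finds a barrier that comes to 22.8 kcal/mol in enthalpy above the minimum at the reactant end of the path at ωB97M-V/def2-TZVP//B3LYP-D3(BJ)/def2-SVP in the gas phase. The blind forecast of 27.0 kcal/mol for the barrier in enthalpy above the minimum at the reactant end of the path at ωB97M-V/def2-TZVP//B3LYP-D3(BJ)/def2-SVP in the gas phase turned out 4.2 kcal/mol too high.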